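The forecaster saw what I see in a drawn scheme: the two structures, the bonds that change, the level and the medium. It saw no number from the calculation, so it had no energy, no length and no bond order to lean on.

The scheme is `FC(F)[CH2:6][OH:8].C1CC([N:1]=[CH2:7])C1>>FC(F)[CH:6]=[O:8].C1CC([NH:1][CH3:7])C1`. The step drawn here, read from left to right, is an uncatalysed transfer of two hydrogens from an alcohol to an imine. Partner A is `[OH:8][CH2:6]C(F)F`, which bears H8, C6, O8 and H6, and partner B is `[CH2:7]=[N:1]C1CCC1`, which bears N1 and C7.

Read as drawn, H6 goes from C6 to C7 and H8 goes from O8 to N1. H6-C7 and H8-N1 form, while H6-C6 and O8-H8 break. C6-O8 rises to a double bond and C7-N1 drops to a single bond. Partner A carries two fluorines on the carbon next to its alcohol carbon. Partner B carries a ring of four carbons on its nitrogen and ends in a methylene group. Past this point the drawing stops helping, and the reasoning is the forecaster's.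

The forecaster pictured both hydrogens moving in one cyclic arrangement, H6 as a hydride-like unit and H8 as a proton. The forecaster argued that the two fluorines should make the hydrogen on C6 a poorer hydride donor. The forecaster judged that the open methylene end of partner B should be an accessible hydride acceptor. The forecaster expected the fluorines and the price of bringing two molecules into one tight ring to push the barrier up.

The forecaster expected the proton to run ahead of the hydride because the oxygen-hydrogen bond should be the more polar and the nitrogen should be the better acceptor. H8 should therefore be fairly close to N1 at the saddle point, and H6 should still be in transit between the two carbons. The forecaster reasoned that the step should be roughly thermoneutral, so the transition state should sit about midway.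

Now the calculation comes in. What follows is free energy (harmonic, 1 M) at ωB97X-D/def2-TZVP on geometries from B3LYP-D3(BJ)/def2-SVP in the gas phase, with each barrier counted from the separated molecules, wherever nothing else is named. The saddle point of this path has a single imaginary frequency of 766i cm-1. What does each partner pay to reach that shape? The electronic distortion energy of partner A at B3LYP-D3(BJ)/def2-SVP in the gas phase, 79.5 kcal/mol, is larger than that of partner B, 8.6 kcal/mol. The two bent partners then meet with an electronic interaction energy of -72.4 kcal/mol between the two distorted partners at the transition state at B3LYP-D3(BJ)/def2-SVP in the gas phase. The 79.5 kcal/mol of electronic energy to distort partner A, the 8.6 kcal/mol of electronic energy to distort partner B and the electronic interaction energy of -72.4 kcal/mol between them add up to the barrier of 15.7 kcal/mol in electronic energy above the separated molecules at B3LYP-D3(BJ)/def2-SVP in the gas phase. The step as a whole faces a 34.5 kcal/mol barrier at ωB97X-D/def2-TZVP//B3LYP-D3(BJ)/def2-SVP in the gas phase, in free energy (harmonic, 1 M), above the separated molecules, and the blind forecast of 38.0 kcal/mol for the barrier in free energy (harmonic, 1 M) above the separated molecules at ωB97X-D/def2-TZVP//B3LYP-D3(BJ)/def2-SVP in the gas phase proved 3.5 kcal/mol too high.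

Next come the hydrogens in transit. The optimised structure has H6-C6 at 1.26 Å at the transition state on the side H6 is leaving. On the side it is heading for stands H6-C7 at 1.57 Å, and the forecast of 1.35 Å for H6-C7 proved 0.22 Å too short. On the oxygen side of H8 the structure has O8-H8 at 1.52 Å. On the nitrogen side comes H8-N1 at 1.09 Å, and the forecast of 1.25 Å for H8-N1 proved 0.16 Å too long.

Lengths are one measure, and electrons give another. Charges are IAO charges and bond orders are Wiberg bond orders in the IAO basis, at B3LYP-D3(BJ)/def2-SVP. Between the two molecules, partner A has taken up 0.11 e of charge at the transition state, and partner B has given up 0.11 e of charge at the transition state. Taking the bonds around H8, H8-N1 has covered 73% of the way to its product bond order at the transition state, and O8-H8 has covered 75% of the way to its product bond order. Around H6, H6-C7 has covered 32% of the way to its product bond order, and H6-C6 has covered 35% of the way to its product bond order. The four forming and breaking bonds have made 54% of their change in bond order on average, and the blind forecast that the transition state would be central holds: the saddle point is central.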